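When this ring compound rearranges, which number do I quote as its barrier?

Take the structures first: `CC[C:1]1=[CH:5][C@@:4](C)([C:6](=O)OC)[CH:9]=[CH:3]1>>CC[C:1]1=[CH:3][C@H:9]([C:6](=O)OC)[C:4](C)=[CH:5]1`. The ring has five carbons. C4 carries a methyl group and the ester group, whose carbonyl carbon is C6. C4 sits between C5 and C9. C1 carries the ethyl group, and C3 joins it to C9. C6-C4 breaks and C6-C9 forms, so the ester group moves from C4 to C9, and the methyl group stays on C4. C1-C5 drops to a single bond and C4-C5 rises to a double bond, and in the same step C9-C3 drops to a single bond and C3-C1 rises to a double bond.

The step drawn here, read from left to right, is a [1,5]-sigmatropic shift of an acyl group around a cyclopentadiene ring.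

The forecaster reasoned that a saturated alkyl group would shift only over a high barrier. It reasoned that the carbonyl of the ester would offer a vacant orbital to the ring system in the bridged transition state. The ester should then migrate more readily than a methyl or ethyl group would. The forecaster expected a barrier well below that of a simple alkyl shift. The product should benefit from losing the quaternary carbon. Better alkene substitution should also favour it, and the forecaster expected a step that runs downhill.

Now for the calculation. Energies are given in electronic energy at ωB97M-V/def2-TZVP//B3LYP-D3(BJ)/def2-SVP in the gas phase and a barrier is counted from the reactant at its lowest located minimum, unless something else is named. The calculation finds a barrier that comes to 30.8 kcal/mol above the reactant at its lowest located minimum, in electronic energy at ωB97M-V/def2-TZVP//B3LYP-D3(BJ)/def2-SVP in the gas phase. The blind forecast of 32.0 kcal/mol for the barrier in electronic energy above the reactant at its lowest located minimum at ωB97M-V/def2-TZVP//B3LYP-D3(BJ)/def2-SVP in the gas phase proved 1.2 kcal/mol too high, which counts as a hit.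

That is one number of several, so let us walk through the kinds of energy. Zero-point energy comes next, giving a barrier that comes to 29.4 kcal/mol above the reactant at its lowest located minimum, in electronic energy with zero-point energy at ωB97M-V/def2-TZVP//B3LYP-D3(BJ)/def2-SVP in the gas phase. Enthalpy offers a barrier that comes to 29.3 kcal/mol above the reactant at its lowest located minimum, in enthalpy at ωB97M-V/def2-TZVP//B3LYP-D3(BJ)/def2-SVP in the gas phase. The harmonic treatment of free energy yields a barrier that comes to 29.9 kcal/mol above the reactant at its lowest located minimum, in free energy (harmonic, 1 atm) at ωB97M-V/def2-TZVP//B3LYP-D3(BJ)/def2-SVP in the gas phase.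

The treatment of low modes after Grimme places each vibration's entropy between that of a harmonic oscillator and that of a free rotor, with softer vibrations closer to the rotor, while zero-point energy and enthalpy stay harmonic. This treatment brings a barrier that comes to 29.6 kcal/mol above the reactant at its lowest located minimum, in free energy (low modes after Grimme, 1 atm) at ωB97M-V/def2-TZVP//B3LYP-D3(BJ)/def2-SVP in the gas phase. Switching the standard state gives a barrier that comes to 29.9 kcal/mol above the reactant at its lowest located minimum, in free energy (harmonic, 1 M) at ωB97M-V/def2-TZVP//B3LYP-D3(BJ)/def2-SVP in the gas phase and a barrier that comes to 29.6 kcal/mol above the reactant at its lowest located minimum, in free energy (low modes after Grimme, 1 M) at ωB97M-V/def2-TZVP//B3LYP-D3(BJ)/def2-SVP in the gas phase.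

Now keep the geometries and change the method. Side by side, the barrier in electronic energy above the reactant at its lowest located minimum in the gas phase, always with the saddle point and the minima on both sides as optimised at B3LYP-D3(BJ)/def2-SVP, comes to 27.9 kcal/mol at B3LYP-D3(BJ)/def2-SVP, 28.0 kcal/mol at B3LYP/6-31G(d), 29.2 kcal/mol at B3LYP-D3(BJ)/def2-TZVP, 27.3 kcal/mol at PBE0-D3(BJ)/def2-TZVP and 30.8 kcal/mol at ωB97M-V/def2-TZVP. Taking each in turn, with B3LYP-D3(BJ)/def2-SVP as the reference, B3LYP/6-31G(d)//B3LYP-D3(BJ)/def2-SVP moves the barrier, counted from the reactant at its lowest located minimum, by no more than 0.1 kcal/mol, in electronic energy in the gas phase: the two values count as about the same. Next, with B3LYP-D3(BJ)/def2-SVP as the reference, B3LYP-D3(BJ)/def2-TZVP//B3LYP-D3(BJ)/def2-SVP gives a barrier, counted from the reactant at its lowest located minimum, that is 1.3 kcal/mol higher, in electronic energy in the gas phase. The third comparison is this: with B3LYP-D3(BJ)/def2-SVP as the reference, PBE0-D3(BJ)/def2-TZVP//B3LYP-D3(BJ)/def2-SVP moves the barrier, counted from the reactant at its lowest located minimum, by no more than 0.6 kcal/mol, in electronic energy in the gas phase: the two values count as about the same.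

Solvent comes last. At B3LYP-D3(BJ)/def2-SVP, in electronic energy, a conductor-like polarizable continuum model of acetonitrile in place of the gas phase moves the barrier, counted from the reactant at its lowest located minimum, by 0.1 kcal/mol: the two values count as about the same. Alongside it, at B3LYP-D3(BJ)/def2-SVP, in electronic energy, the SMD (solvation model based on density) continuum model of acetonitrile in place of the gas phase moves the barrier, counted from the reactant at its lowest located minimum, by 0.2 kcal/mol: the two values count as about the same. For the other solvent, at B3LYP-D3(BJ)/def2-SVP, in electronic energy, a conductor-like polarizable continuum model of toluene in place of the gas phase moves the barrier, counted from the reactant at its lowest located minimum, by 0.0 kcal/mol: the two values count as about the same. Finally, at B3LYP-D3(BJ)/def2-SVP, in electronic energy, the SMD (solvation model based on density) continuum model of toluene in place of the gas phase moves the barrier, counted from the reactant at its lowest located minimum, by 0.1 kcal/mol: the two values count as about the same.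

And where does the step lead? The path ends with a -2.7 kcal/mol reaction energy between the minima at the two ends of the path, in electronic energy at ωB97M-V/def2-TZVP//B3LYP-D3(BJ)/def2-SVP in the gas phase. The geometry method shows a -3.7 kcal/mol reaction energy between the minima at the two ends of the path, in electronic energy at B3LYP-D3(BJ)/def2-SVP in the gas phase. The two species give a -3.8 kcal/mol reaction energy between the reactant and the product, each at its lowest located minimum, in electronic energy at ωB97M-V/def2-TZVP//B3LYP-D3(BJ)/def2-SVP in the gas phase. The blind forecast of -5.0 kcal/mol for the reaction energy in electronic energy between the reactant and the product, each at its lowest located minimum at ωB97M-V/def2-TZVP//B3LYP-D3(BJ)/def2-SVP in the gas phase proved 1.2 kcal/mol too low, which counts as a hit.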